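What can be said about this barrier before anything is computed for this molecule? Start with the drawings. The reactant is `NC(=O)[N+:7](O)([O-:2])[C:6](N)=O`. Its central nitrogen N7 carries a formal positive charge and four substituents: a hydroxy group, the negatively charged oxygen O2, and two carbamoyl groups, one of them attached through C6. The product is `NC(=O)[N:7](O)[O:2][C:6](N)=O`. There the same carbamoyl carbon sits on O2, and N7 is neutral with three substituents. Reading one drawing against the other, C6-O2 forms and N7-C6 breaks. The carbamoyl group moves from nitrogen to the neighbouring oxygen, so the three reacting atoms N7, O2 and C6 make a ring of three atoms at the transition state. The second carbamoyl group and the hydroxy group stay where they are.

A shift of this sort has relatives that have been through the same treatment. What ties them together, and how many are there?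

What makes these reactions one class: C6-O2 forms, N7-C6 breaks, and N7-O2 changes its bond order; one reactant molecule; the RGD1 data set, computed anew at B3LYP-D3(BJ)/def2-SVP. Nothing else is shared by rule. The numbers of the class are counted over the 47 reactions of this class from the RGD1 data set that we have computed anew, each with a path of our own that joins its two ends.

Geometry comes before energy. How long are the two reacting bonds at the saddle points of the relatives? The card records a median C6-O2 length of 1.71 Å at the transition states of the class and a median N7-C6 length of 1.59 Å. From such numbers a length can be put forward for our own molecule. For the new bond, the class card's estimate of 1.71 Å for C6-O2 at the transition state, made without this reaction, came out exactly right. For the bond that is given up, the class card's estimate of 1.59 Å for N7-C6 at the transition state, made without this reaction, came out 0.03 Å too long. The optimised saddle point of this reaction itself has lengths of 1.71 Å for C6-O2 and 1.56 Å for N7-C6 at the transition state.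

Which of the two bonds has come further at that point? Here a convention is needed: the bond orders are of Wiberg's kind, in the IAO basis, at B3LYP-D3(BJ)/def2-SVP. On that measure, C6-O2 is further along than N7-C6 at the transition state. As for where the saddle point lies along the path, this is an early transition state.

Now the energies, and again a convention comes with them: unless something else is named, an energy here is an electronic energy at ωB97M-V/def2-TZVP on geometries from B3LYP-D3(BJ)/def2-SVP in the gas phase, and a barrier is counted from the minimum at the reactant end of the path. How high do the relatives have to climb? The anchor is a median barrier of the class of 27.2 kcal/mol in electronic energy above the minimum at the reactant end of the path. Toward the bottom of the spread stands a 10th-percentile barrier of the class of 18.2 kcal/mol. The same set of reactions has a median reaction energy of the class of -24.0 kcal/mol in electronic energy.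

How good is a median as a forecast for one molecule? That can be tested inside the set, and the test yields a mean absolute error of 8.0 kcal/mol for the card's own estimate of the barrier in electronic energy (the median of the other members), each member left out in turn. Counted another way, for 15% of the members the left-out estimate lies within two kcal/mol of the calculated barrier.

What does the card then say for the carbamoyl shift drawn above, and how does that number stand against the computed one? In the event, the class card's estimate of 27.5 kcal/mol for the barrier in electronic energy above the minimum at the reactant end of the path at ωB97M-V/def2-TZVP//B3LYP-D3(BJ)/def2-SVP in the gas phase, made without this reaction, came out 14.7 kcal/mol too high.

The values for this molecule itself come from its own path between its two minima. For the step from the nitrogen-bound to the oxygen-bound carbamoyl group, the calculation finds a reaction energy of -29.4 kcal/mol in electronic energy between the minima at the two ends of the path at ωB97M-V/def2-TZVP//B3LYP-D3(BJ)/def2-SVP in the gas phase. The climb to the three-atom ring comes out as a 12.8 kcal/mol barrier in electronic energy above the minimum at the reactant end of the path at ωB97M-V/def2-TZVP//B3LYP-D3(BJ)/def2-SVP in the gas phase.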